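Start with the drawing and with what hangs on the reacting atoms: `O=c1o[c:6](-c2ccccc2)[cH:3][cH:2][cH:8]1.CS[C:1]#[CH:9]>>CS[C:1]1=[CH:9][C@@:6]2(c3ccccc3)OC(=O)[C@@H:8]1[CH:2]=[CH:3]2`. As drawn, from left to right, this step is a Diels-Alder reaction of a 2-pyrone with an alkyne. In the pyrone, a six-membered ring, the four carbons C6, C3, C2 and C8 run in a row between the ring oxygen and the ring carbonyl. C6 is the end on the oxygen side and carries the phenyl group. C8 is the end on the carbonyl side, carries a hydrogen and sits directly beside the carbonyl carbon. C3 and C2 each carry a hydrogen. The alkyne is a terminal one: C1 carries a methylthio group, with the sulfur bonded straight to the triple bond, and C9 carries a hydrogen. The drawing pairs the ends in one particular way: C8, beside the carbonyl, meets the sulfur-bearing C1, and the phenyl-bearing C6 meets C9. Two bonds form, C8-C1 and C6-C9. Within the pyrone ring, C3-C6 drops to a single bond and C8-C2 drops to a single bond, while C2-C3 rises to a double bond. The triple bond C1-C9 drops to a double bond. New in the product is a six-membered carbon ring holding the double bonds C1-C9 and C2-C3, with the ring oxygen and the carbonyl now standing as a lactone bridge across it from C6 to C8. C6 now bears the phenyl group and the bridge oxygen, C8 its hydrogen and the bridge carbonyl, C1 the methylthio group and C9 its hydrogen. The geometries come from B3LYP-D3(BJ)/def2-SVP; the barriers, electronic energies in the gas phase, count from the separated molecules. 30.7 kcal/mol at B3LYP/def2-SVP, 19.4 kcal/mol at B3LYP-D3(BJ)/def2-SVP: this step's barrier moves by -11.3 kcal/mol between the two. Among the 30 steps of its class computed alike the median move is -10.4 kcal/mol; between -11.1 kcal/mol and -9.5 kcal/mol lie eight of ten: this step lies under the lower end of that span. Add the class's median to a barrier at B3LYP/def2-SVP: in eight of ten or more of these steps the sum lay within 0.9 kcal/mol of the barrier at B3LYP-D3(BJ)/def2-SVP; on a next step of the class allow for as much. For this step too the sum came within the allowance: 20.3 kcal/mol, 0.9 kcal/mol from its barrier at B3LYP-D3(BJ)/def2-SVP; that allowance is the span's longer side: a step can lie beyond the nearer end of the span and within the allowance; taken as it is, the barrier at B3LYP/def2-SVP misses that at B3LYP-D3(BJ)/def2-SVP by 11.3 kcal/mol; this step is itself among the 30 steps counted.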